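Look at the two molecules as they are drawn before you think about any energy. The diene is `CO[C:6]1=[CH:4][CH:8]=[CH:3]C1`, a ring of five carbons, and its methoxy group sits directly on C6, one end of the diene. The other end, C3, carries only a hydrogen. The partner is `[CH2:2]=[CH:9]C#N`, with the cyano group on C9 and a plain methylene end at C2. Which bonds must change? C6-C2 forms and C3-C9 forms, while C4-C8 rises to a double bond and C6-C4, C8-C3 and C2-C9 drop to single bonds. The product is the bicycle `CO[C@]12C=C[C@H](C1)[C@@H](C#N)C2`, and the reacting atoms form a ring of six atoms at the endo transition state.

What would you say about the height of the climb from the drawings alone? The forecaster reasoned that the methoxy group acts as a donor on the diene and that the cyano group acts as an acceptor on the partner. It reasoned that this pairing narrows the frontier gap, so the addition should be easy compared with the unsubstituted parent case. For the reaction energy the forecaster argued that two pi bonds are traded for two sigma bonds, and it expected a strongly energy-releasing closure of the bicycle.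

Now you need a convention: the level is ωB97M-V/def2-TZVP//B3LYP-D3(BJ)/def2-SVP in the gas phase and the energies are given in electronic energy, unless something else is named; a barrier is counted from the separated molecules. With that fixed, the saddle point shows a barrier in electronic energy above the separated molecules at ωB97M-V/def2-TZVP//B3LYP-D3(BJ)/def2-SVP in the gas phase that comes to 14.8 kcal/mol. On the height of the climb, the blind forecast of 13.0 kcal/mol for the barrier in electronic energy above the separated molecules at ωB97M-V/def2-TZVP//B3LYP-D3(BJ)/def2-SVP in the gas phase was 1.8 kcal/mol too low, which counts as a hit. The two sides of the equation are linked by a -28.8 kcal/mol reaction energy in electronic energy between the separate, relaxed molecules of the two sides at ωB97M-V/def2-TZVP//B3LYP-D3(BJ)/def2-SVP in the gas phase. The blind forecast of -38.0 kcal/mol for the reaction energy in electronic energy between the separate, relaxed molecules of the two sides at ωB97M-V/def2-TZVP//B3LYP-D3(BJ)/def2-SVP in the gas phase was 9.2 kcal/mol too low.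

Is that the only number you may call the barrier? Walk through the kinds of energy with me. As a start, going from electronic energy to electronic energy with zero-point energy at B3LYP-D3(BJ)/def2-SVP in the gas phase raises the barrier, counted from the separated molecules, by 1.8 kcal/mol. Going from electronic energy to enthalpy at B3LYP-D3(BJ)/def2-SVP in the gas phase moves the barrier, counted from the separated molecules, by 0.9 kcal/mol, which counts as about the same. The free energy is another matter, and here the calculation gives a barrier in free energy (harmonic, 1 atm) above the separated molecules at ωB97M-V/def2-TZVP//B3LYP-D3(BJ)/def2-SVP in the gas phase that comes to 29.6 kcal/mol. Treat the low modes after Grimme and you obtain a barrier in free energy (low modes after Grimme, 1 atm) above the separated molecules at ωB97M-V/def2-TZVP//B3LYP-D3(BJ)/def2-SVP in the gas phase that comes to 29.9 kcal/mol. The standard state of a free energy for dissolved species is a fixed reference concentration of every species, in place of a fixed reference pressure of a gas. At that reference you read a barrier in free energy (low modes after Grimme, 1 M) above the separated molecules at ωB97M-V/def2-TZVP//B3LYP-D3(BJ)/def2-SVP in the gas phase that comes to 28.0 kcal/mol.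

From where else can you count? The two partners form a complex, and counting from it you find a barrier in electronic energy above the complex of the two partners at ωB97M-V/def2-TZVP//B3LYP-D3(BJ)/def2-SVP in the gas phase that comes to 18.9 kcal/mol. How does the free energy look from that same zero? There the answer is a barrier in free energy (harmonic, 1 atm) above the complex of the two partners at ωB97M-V/def2-TZVP//B3LYP-D3(BJ)/def2-SVP in the gas phase that comes to 23.0 kcal/mol. At the level of the geometry, counted from the complex of the two partners the barrier in electronic energy at B3LYP-D3(BJ)/def2-SVP in the gas phase is 5.6 kcal/mol higher than counted from the separated molecules. One caution: in a basis of this size each partner borrows the other's basis functions once the two are close, which lowers the complex and the transition state by a few kcal/mol against the separated molecules (basis-set superposition).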